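Let us stand at the reactant end of the path and put the reaction on the board: `C/[CH:3]=[N:6]\[C:9](N)(O)[OH:8]>>C[CH:3](/[N:6]=[C:9](\N)O)[OH:8]`. On the left, C9 carries four neighbours: N6, an amino group, a hydroxyl group and the hydroxyl oxygen O8. C3 carries a methyl group and a hydrogen and is doubly bonded to N6. On the right, O8 is bonded to C3, and N6 is doubly bonded to C9, which still holds its amino group and its other hydroxyl group. Both sides are neutral and hold the same atoms, so this is a rearrangement within one molecule.

Four changes can be read from the drawings. C3-O8 forms and C9-O8 breaks. C3-N6 drops to a single bond and C9-N6 rises to a double bond. The carbon-nitrogen double bond thus changes place. C3 goes from three neighbours to four, and C9 from four to three. N6 links C3 and C9 on both sides of the arrow, and O8 keeps its hydrogen throughout. The methyl group stays on C3, and the amino group stays on C9. In the calculation, the reacting atoms C3, N6, C9 and O8 form a ring of four atoms at the transition state.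

Two conventions go on the board now. Unless something else is named, an energy here is an electronic energy at B3LYP-D3(BJ)/def2-SVP in the gas phase, and a barrier is counted from the minimum at the reactant end of the path. Also, charges are IAO charges and bond orders are Wiberg bond orders in the IAO basis. The path runs in one stage.

Where do C3, C9 and O8 stand near the start of the stretch in which the bonds change? At 2% of the stretch of the path in which the bonds change the electronic energy at B3LYP-D3(BJ)/def2-SVP in the gas phase is 19.4 kcal/mol above the minimum at the reactant end of the path, with C3-O8 at 2.44 Å (bond order 0.03), C9-O8 at 1.51 Å (0.85).

Where does the transition state lie on the way of O8 from C9 to C3? The transition state lies at 56% of the stretch of the path in which the bonds change. Judged by how far the bond changes have come, the transition state is central. We stay with C3-O8 and C9-O8 at that place: at 56% of the stretch of the path in which the bonds change the electronic energy at B3LYP-D3(BJ)/def2-SVP in the gas phase is 57.3 kcal/mol above the minimum at the reactant end of the path, with C3-O8 at 2.03 Å (bond order 0.38), C9-O8 at 1.98 Å (0.38).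

The point at 56% of that stretch is not the path's end: its energy stands 65.0 kcal/mol above the minimum at the product end of the path. The calculation gives a reaction energy in electronic energy between the minima at the two ends of the path at B3LYP-D3(BJ)/def2-SVP in the gas phase that comes to -7.7 kcal/mol.

How high, then, is the barrier to moving O8 from C9 to C3? We have a barrier in electronic energy above the minimum at the reactant end of the path at B3LYP-D3(BJ)/def2-SVP in the gas phase that comes to 57.3 kcal/mol. Right beside it stands a barrier in electronic energy above the minimum at the reactant end of the path at ωB97M-V/def2-TZVP//B3LYP-D3(BJ)/def2-SVP in the gas phase that comes to 60.0 kcal/mol.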